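Let us start at the board with the two structures. One partner is `O=C[C-:3]=[NH2+:7]`. Its carbon C3 carries the formal negative charge, it is joined to an aldehyde group on one side and doubly bonded to N7 on the other, and N7 carries the formal positive charge and two hydrogens, one of them H7. The other partner is `C[C:1]#[N:5]`: a methyl group on C1, and C1 triply bonded to N5, which has nothing else attached.

Now the product, `[H]/[N:7]=[C:3](C=O)/[C:1](C)=[N:5]\[H]`. C3 is joined to C1, so C3-C1 forms. The former H7 now sits on N5, so N5-H7 forms, and N7-H7 breaks. The nitrile triple bond C1-N5 drops to a double bond. What we end up with is a chain of two neighbouring imine units, with the aldehyde still on C3 and the methyl still on C1. If we trace the reacting atoms C3, C1, N5, H7 and N7, they form a ring of five atoms at the transition state.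

That leaves us with questions. Does the hydrogen leave N7 while the carbon-carbon bond is being made, or in a separate episode? Where on the path does the transition state lie? How high is the barrier?

Two conventions before we walk the path: bond orders are Wiberg bond orders in the IAO basis. Also, the level is B3LYP-D3(BJ)/def2-SVP in the gas phase and the energies are given in electronic energy, unless something else is named; a barrier is counted from the complex of the two partners.

We begin on the reactant side and look at where H7 stands between its two nitrogens and at the distance from C3 to C1. In the calculation, 25% into the stretch of the path in which the bonds change, the electronic energy at B3LYP-D3(BJ)/def2-SVP in the gas phase stands at 8.5 kcal/mol above the complex of the two partners; C3-C1 is 2.22 Å long (bond order 0.22), N5-H7 is 1.78 Å long (0.12), N7-H7 is 1.06 Å long (0.75).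

Next we ask where the top of the path is. According to the computed path, the transition state lies at 53% of the stretch of the path in which the bonds change. The climb to it comes out as an 11.7 kcal/mol barrier in electronic energy above the complex of the two partners at B3LYP-D3(BJ)/def2-SVP in the gas phase. Single points on the same geometries give a 17.9 kcal/mol barrier in electronic energy above the complex of the two partners at ωB97M-V/def2-TZVP//B3LYP-D3(BJ)/def2-SVP in the gas phase.

Beyond the top, the thing to look at again is H7: which nitrogen holds it now, and what is the state of the link between C3 and C1? On the product side, 75% into the stretch of the path in which the bonds change, the electronic energy at B3LYP-D3(BJ)/def2-SVP in the gas phase stands at 5.6 kcal/mol below the complex of the two partners; C3-C1 is 1.80 Å long (bond order 0.74), N5-H7 is 1.06 Å long (0.76), N7-H7 is 1.67 Å long (0.14).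

That leaves the question of sequence. For the hydrogen and the carbon-carbon link, along the path C3-C1 and N7-H7 change together. For the two bonds to hydrogen, along the path N7-H7 and N5-H7 change together.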